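`C[C:4](C/[N:7]=[CH:6]\C)=[C:5]=O`

Bonds to make and unmake sit between the labelled atoms C4, C5, C6 and N7: `C[C:4](C/[N:7]=[CH:6]\C)=[C:5]=O>>C[C:4]12C[N:7]1[CH:6](C)[C:5]2=O`. The steps classed with this one are steps that start from one molecule, taken from a public data set and computed anew; they share one pattern of bonds with it: a carbon-carbon bond forms, a carbon-nitrogen bond forms, a carbon-carbon double bond becomes a single bond and a carbon-nitrogen double bond becomes a single bond. Of a structure only the changing bonds, and which of them have an atom in common, decide on membership; 9 non-hydrogen atoms is the largest member's size. Two bonds form, C6-C5 and C4-N7, both inside one molecule. C4-C5 drops to a single bond, and C6-N7 drops to a single bond. The reactant is one open chain with a ketene at one end and an imine at the other. In the ketene, C5 carries the oxygen by a double bond, and C4 carries a methyl group and a methylene group. That methylene carbon is the one atom linking C4 to N7. N7 is the imine nitrogen, and the imine carbon C6 carries one hydrogen and a methyl group. At the saddle point the reacting atoms C4, C5, C6 and N7 form a ring of four atoms. New in the product is a bicycle: a four-membered ring of C4, C5, C6 and N7, with the carbonyl group at C5, fused along C4-N7 to a three-membered ring that takes in the methylene carbon. N7 now has three single bonds, and C4 bears four single bonds. Gas phase, electronic energies, barriers from the minimum at the reactant end of the path; the geometries come from B3LYP-D3(BJ)/def2-SVP. At B3LYP/def2-SVP this step's barrier is 36.7 kcal/mol, at B3LYP-D3(BJ)/def2-SVP 36.3 kcal/mol: a move by -0.4 kcal/mol. Of its class 91 steps are computed alike: for them that move has a median of -0.4 kcal/mol, and eight of ten lie between -1.6 kcal/mol and +0.5 kcal/mol: this step lies inside that span. The class's median move is small, -0.4 kcal/mol, so it is the allowance that counts; for a next step of this class computed alike, add the class's median to its barrier at B3LYP/def2-SVP and allow 1.2 kcal/mol either way for the barrier at B3LYP-D3(BJ)/def2-SVP: it held in eight of ten or more of these steps. With nothing added this step's barriers at B3LYP/def2-SVP and at B3LYP-D3(BJ)/def2-SVP lie 0.4 kcal/mol apart; the class's median added gives a sum of 36.3 kcal/mol, 0.0 kcal/mol away: within the allowance. This step is one of the 91 steps counted.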